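Which bonds have to be made and broken in `CC(C)O/[CH:4]=[CH:5]/[C:6](C)=[N+:7]=[N-:1]>>CC(C)O[C@H:4]1[CH:5]=[C:6](C)[N:7]=[N:1]1`?

The step drawn here, read from left to right, is a 1,5-electrocyclisation of a vinyldiazo compound to a 3H-pyrazole.

One bond is new on the product side: C4-N1 forms, between the carbon at one end of an open chain and the terminal nitrogen at the other end. No atom leaves, and no pair of bonded atoms comes apart.

Which double bonds are gone, and where does a new one stand? C4-C5 drops to a single bond. C6-N7 drops to a single bond as well. C5-C6 rises to a double bond.

What is each molecule? The reactant is an open chain of five heavy atoms, running C4, C5, C6, N7, N1, with an isopropoxy group and a methyl group as its branches. Its diazo group stands on C6, with a formal positive charge on N7 and a formal negative charge on N1. The product is a neutral ring of five atoms, three carbons and two nitrogens.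

What sits at the reacting atoms? C4 carries the isopropoxy group through its oxygen, and one hydrogen. The reactant has that group trans across its carbon-carbon double bond, and the product has C4 as a stereocentre, drawn in one configuration. N1 carries no substituent on either side.

Both reaction energies are taken between the reactant and the product, each at its lowest located minimum, the reactant side's energy being taken off the product side's; everything here is at B3LYP-D3(BJ)/def2-SVP in the gas phase, the geometries and harmonic frequencies too; the class is one in which one molecule becomes another; each species counts as an ideal gas at 1 atm, 298.15 K; what is called the entropy term is minus the temperature times the change of entropy: plus where entropy is lost, minus where it is gained. For this step the calculation gives a reaction energy of -2.9 kcal/mol in electronic energy and of -1.6 kcal/mol in free energy: its correction is +1.3 kcal/mol. The number of molecules stays the same, so translation and nearly all rotation carry over: the entropy term alone comes to +1.3 kcal/mol. For the 17,607 computed steps of whatever class in which one molecule becomes another, the largest with 26 non-hydrogen atoms, the correction has a median of +0.1 kcal/mol, and four in five lie between -1.6 kcal/mol and +3.1 kcal/mol; without a class to go by, the rule by the count of molecules gives the estimate: the electronic reaction energy itself, with a margin of 3.0 kcal/mol. Counting this class alone, 99 steps give a median correction of +1.8 kcal/mol, four in five between +1.0 kcal/mol and +2.4 kcal/mol; this step's own correction lies inside that range. With the class known, add 1.8 kcal/mol to a further step's electronic reaction energy to get the one in free energy, with a margin of 0.8 kcal/mol (that range's widest reach from the median: at least four in five of the counted corrections are inside that margin); the margins told here describe the correction's spread, not the reaction energy's accuracy. Here the rule by the count of molecules leaves -2.9 kcal/mol as it stands, and the calculation gives -1.6 kcal/mol: a gap of 1.3 kcal/mol, inside that rule's margin of 3.0 kcal/mol. By the class's rule the estimate is -2.9 kcal/mol plus 1.8 kcal/mol, or -1.1 kcal/mol: a gap of 0.5 kcal/mol to the computed -1.6 kcal/mol, inside that rule's margin of 0.8 kcal/mol; the nearer estimate is the class's. For steps of this kind the more reliable ωB97M-V/def2-TZVP puts the electronic reaction energy about 7 kcal/mol lower than B3LYP-D3(BJ)/def2-SVP does, which would make it about -10 kcal/mol for this step.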